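I look at the drawing: `CN(c1ccc(-c2nc3c[c:9](c(-n4ccnc4)cc3n2Cc2ccccc2)[F:5])cc1)C.c1cc[n-:6]c1>>n1(Cc2ccccc2)c(nc2c[c:9](-[n:6]3cccc3)c(cc21)-n1cncc1)-c1ccc(cc1)N(C)C.[F-:5]`. The forecaster thought of the leaving fluoride above all. It reasoned that bare fluoride would be a poor species to release. It reasoned that the charge on fluoride would be more concentrated than on the pyrrolide.

The change drawn is an attack of an anion on a halogen-bearing aromatic carbon. I read the atoms. C9 carries the fluorine and stands next to the ring carbon that bears the imidazolyl group. The pyrrolide is a five-membered ring with its charge drawn on N6. C9-N6 forms and C9-F5 breaks. In the product N6 is bonded to C9, and the fluorine is gone as fluoride.

Back to the forecaster's reasoning. The forecaster judged the pyrrolide a fairly weak nucleophile, since its charge would be spread over its ring. The forecaster judged the ring around C9 poorly activated. It reasoned that the benzylated nitrogen would push density toward C9. The forecaster thought the other ring nitrogen could not take up the charge directly. It expected the dimethylamino aryl group to add electron richness. The forecaster thought the main help would come from the imidazolyl group and from the fluorine itself. It concluded that these costs should make the barrier the price of a poorly helped attack. It reasoned that the step would be uphill. It expected the departure of fluoride to be costly. It concluded that the transition state should be somewhat late. It expected C9-N6 to be well developed there, though longer than the final bond. It also expected C9-F5 to be stretched.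

Now I check each item in turn. I fix the ground first: the measure is gas-phase free energy (1 atm, 298 K, Grimme's treatment of low modes), from the complex of both partners, unless noted. The energies and structures are those of a neural network potential named OrbMol v2.

The climb comes out as a 28.8 kcal/mol barrier. The blind guess of 27.0 kcal/mol for the barrier proved 1.8 kcal/mol too low. Next comes a reaction energy that comes to -5.7 kcal/mol between the path's two minima, where the products remain together as one complex. At this level, and measured from complex to complex, the guess that the step would be uphill did not hold. The barrier is that of one starting conformer.

I go to the bonds. GFN2-xTB yielded both the charges and the Wiberg bond orders.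

I take the new bond. The saddle point has a bond order of 0.39 for C9-N6 at the saddle point and C9-N6 measuring 1.95 Å at the saddle point. The forecast of 1.70 Å for C9-N6 turned out 0.25 Å too short. For comparison, the product holds C9-N6 measuring 1.42 Å at the product end.

Now the bond to fluorine. The reactant has C9-F5 of length 1.36 Å at the start of the path. The saddle point shows a bond order of 0.93 for C9-F5 in the transition state and C9-F5 measuring 1.37 Å in the transition structure. The guess of 1.92 Å for C9-F5 ended up 0.55 Å too long. The potential was built to copy ωB97M-V/def2-TZVPD. The energy of the saddle point was lowered by three tenths of a kcal/mol, to agree with DFT on like steps.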